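What has to be made and what has to be broken to get from the left side to the right side of `C/[N:5]=[C:8](\C)[O:3][c:7]1cccc(Br)c1>>C[N:5]([C:8](C)=[O:3])[c:7]1cccc(Br)c1`?

C7-N5 has to be made, and C7-O3 has to be broken. The step drawn here, read from left to right, is a Chapman rearrangement.

Let us take the left side slowly. This molecule is an imidate. O3 bridges two carbons: C7, which belongs to a benzene ring, and C8. C8 bears a methyl group and holds O3 by a single bond and N5 by a double bond. N5 bears a second methyl group. On the ring, bromine stands meta to C7, with one ring carbon between C7 and the carbon that carries it. The four reacting atoms are linked in a chain, C7 to O3 to C8 to N5.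

The right side is an amide, and its chain is linked C7 to N5 to C8 to O3. C7 has passed from O3 to N5, and N5 now bears three carbons: its methyl group, C7 and C8. O3 has C8 as its sole neighbour, and O3-C8 rises to a double bond. C8-N5 drops to a single bond.

The comparison is of electronic energies in the gas phase; one set of geometries, optimised at B3LYP-D3(BJ)/def2-SVP, serves both levels; a reaction energy is the difference between the reactant and the product, each at its lowest located minimum. This step's reaction energy is -18.2 kcal/mol at M06-2X/def2-TZVP and -19.3 kcal/mol at ωB97M-V/def2-TZVP: the reaction energy shifts by -1.1 kcal/mol. Within the class, over 151 counted steps, the shift has a median of -1.2 kcal/mol, eight of ten from -1.7 kcal/mol to -0.7 kcal/mol; this step is among those counted and lies inside that span. On a further step of the class, take 1.2 kcal/mol off the value at M06-2X/def2-TZVP, and the result estimates its reaction energy at ωB97M-V/def2-TZVP, with a margin of 0.5 kcal/mol, that span's farthest reach from its median; what the margin covers is the shift's spread among the counted steps, not the error of either level. This step by the rule: -18.2 kcal/mol less 1.2 kcal/mol comes to -19.4 kcal/mol; at ωB97M-V/def2-TZVP the calculation gives -19.3 kcal/mol; the difference, 0.1 kcal/mol, is inside the margin.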